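Let us look at what sits on the reacting atoms in `c1(nc2c(n1C#C)cccc2)[C:8]#[CH:9].c1cc(F)ccc1C[N:3]=[N+:7]=[N-:1]>>c12nc(n(C#C)c2cccc1)-[c:8]1[cH:9][n:3](Cc2ccc(F)cc2)[n:7][n:1]1`. C8 carries the benzimidazole ring at the ring carbon between its two nitrogens, and C9, the other alkyne carbon, carries a hydrogen. That ring has a second alkyne on one of its nitrogens, and the drawing leaves that one untouched. N3 carries the methylene of the fluorobenzyl group, N7 stands in the middle of the azide, and N1 sits at its open end with nothing on it.

The reaction is a cycloaddition of an azide to a terminal alkyne that gives the 1,4-triazole. Two bonds form, C9-N3 and C8-N1. In the product the three azide nitrogens and the two alkyne carbons make up one ring.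

What should we look for? From the structures one would expect the alkyne to be polarised, with C9 the more electrophilic carbon and N3 the nucleophilic end of the azide. The forecaster reasoned that the ring substituent on C8 should keep C8-N1 slightly longer than C9-N3 at the saddle. It reasoned that the ring on C8 and the alkynyl group on the ring nitrogen should lower the acceptor orbital of the alkyne. An attractive contact between the partners should pull the barrier down as well.

Now to the saddle point, where the optimised structure has C9-N3 of length 2.06 Å and C8-N1 at 2.23 Å in the transition structure. On the bond to the hydrogen-bearing carbon, the guess of 2.17 Å for C9-N3 ended up 0.11 Å too long. The guess of 2.23 Å for C8-N1 turned out right to the printed digit.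

How far have the bonds changed in this picture? Wiberg bond orders and charges are those of GFN2-xTB. The saddle point has C9-N3 with a bond order of 0.29 in the transition state and C8-N1 with a bond order of 0.23. Inside the alkyne and the azide we find C9-C8 with a bond order of 2.52, N3-N7 with a bond order of 1.45 and N7-N1 with a bond order of 2.12.

Which partner gives electrons? The fluorobenzyl azide has given up electron density at the saddle point, and the substrate has taken up electron density at the transition state.

What is the barrier? The energies and coordinates stem from OrbMol v2, a neural network potential. The potential approximates ωB97M-V with def2-TZVPD. Geometries and energies both include a correction from a small network taught on related steps at the potential's target DFT level. Gas-phase electronic energy is meant, measured from the separated molecules. The computation returns a barrier of 17.0 kcal/mol. The blind guess of 16.5 kcal/mol for the barrier turned out 0.5 kcal/mol too low. The path started from a single starting conformer.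

What do we have on the product side? The two new bonds appear as C9-N3 measuring 1.34 Å at the path's product end and C8-N1 measuring 1.36 Å at the product end. The step as a whole carries a -77.8 kcal/mol reaction energy between the isolated, relaxed molecules of both sides.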